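`COc1ccc([C:4]#[N+:6][CH2-:2])cc1.FC[C:8]#[CH:9]`

A para-methoxyphenyl group sits on C4 of the nitrile ylide `COc1ccc([C:4]#[N+:6][CH2-:2])cc1`, and C2 at the other end of that chain is a methylene carbon bearing two hydrogens. In the alkyne `FC[C:8]#[CH:9]`, a fluoromethyl group sits on C8, while C9 bears a single hydrogen. The step as drawn is `COc1ccc([C:4]#[N+:6][CH2-:2])cc1.FC[C:8]#[CH:9]>>COc1ccc([C:4]2=[N:6][CH2:2][C:8](CF)=[CH:9]2)cc1`. As drawn, from left to right, this step is a 1,3-dipolar cycloaddition of a nitrile ylide to an alkyne. The ylide chain runs C4, N6, C2: C4 is triple-bonded to N6, N6 carries the formal positive charge and C2 the formal negative charge. C8 and C9 are the two carbons of the triple bond of the alkyne, which is terminal at C9. Two bonds form. The new bond C4-C9 links the aryl-bearing carbon of the ylide to the hydrogen-bearing end of the alkyne. The new bond C2-C8 links the methylene end of the ylide to the alkyne carbon that carries the fluoromethyl group. C9-C8 drops to a double bond, and the carbon-nitrogen triple bond of the ylide becomes a carbon-nitrogen double bond. What is new in the product is a five-membered ring of C4, N6, C2, C8 and C9, with no formal charges: C4 bears the aryl group, C2 is a ring methylene, C8 bears the fluoromethyl group and C9 its hydrogen. The geometries come from B3LYP-D3(BJ)/def2-SVP; the barriers, electronic energies in the gas phase, count from the separated molecules. From M06-2X/def2-TZVP to ωB97M-V/def2-TZVP this step's barrier goes from 5.7 kcal/mol to 5.4 kcal/mol: by -0.3 kcal/mol. Its class, 143 steps computed alike, has a median of -0.4 kcal/mol for that change, with eight of ten from -0.7 kcal/mol to 0.0 kcal/mol: this step lies inside that span. The class's median move is small, -0.4 kcal/mol, so it is the allowance that counts; for a next step computed alike expect the barrier at ωB97M-V/def2-TZVP within 0.4 kcal/mol of its barrier at M06-2X/def2-TZVP plus the class's median: it held in eight of ten or more of these steps. With nothing added this step's barriers at M06-2X/def2-TZVP and at ωB97M-V/def2-TZVP lie 0.3 kcal/mol apart; adding the median gives 5.3 kcal/mol and leaves 0.1 kcal/mol: within the allowance. The 143 steps counted include this step.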